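The reaction drawn as `c1ccc([N+:4](=[CH2:1])[O-:8])cc1.CCO[C:6]#[CH:9]>>CCO[C:6]1=[CH:9][CH2:1][N:4](c2ccccc2)[O:8]1` places three groups on N4: a phenyl ring, the oxygen O8 and the unsubstituted methylene end C1. N4 bears the formal positive charge and O8 the formal negative one. In the other partner an ethoxy group sits on C6, while C9 is the terminal carbon and carries one hydrogen. As drawn, from left to right, this step is a 1,3-dipolar cycloaddition of a nitrone to an alkyne. Two bonds form, C1-C9 and O8-C6, and the product as drawn holds a five-membered ring. C1-N4 drops to a single bond, and C9-C6 is drawn triple on the left and double on the right.

From these structures the forecaster judged the alkyne to be electron-rich because of its ethoxy group. It reasoned that alkynes would be somewhat reluctant partners because the transition state must bend a linear framework. It thought that pairing this alkyne with a nitrone bearing an aryl group on nitrogen would bring the barrier down against an unactivated case. The forecaster reasoned that the step would run downhill because two strong new single bonds and an enol-ether double bond would outweigh the lost carbon-carbon pi bond and the nitrone pi system.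

Unless something else is named, an energy here is an electronic energy at ωB97M-V/def2-TZVP on geometries from B3LYP-D3(BJ)/def2-SVP in the gas phase and a barrier is counted from the separated molecules. The calculation places the saddle point at a barrier of 8.0 kcal/mol in electronic energy above the separated molecules at ωB97M-V/def2-TZVP//B3LYP-D3(BJ)/def2-SVP in the gas phase. On the height of this climb, the blind forecast of 14.0 kcal/mol for the barrier in electronic energy above the separated molecules at ωB97M-V/def2-TZVP//B3LYP-D3(BJ)/def2-SVP in the gas phase lies 6.0 kcal/mol over the calculated value.

The same saddle point can be quoted in other kinds of energy. Zero-point energy enters with a barrier of 8.9 kcal/mol in electronic energy with zero-point energy above the separated molecules at ωB97M-V/def2-TZVP//B3LYP-D3(BJ)/def2-SVP in the gas phase. Enthalpy brings a barrier of 8.6 kcal/mol in enthalpy above the separated molecules at ωB97M-V/def2-TZVP//B3LYP-D3(BJ)/def2-SVP in the gas phase. The step to free energy yields a barrier of 21.2 kcal/mol in free energy (harmonic, 1 atm) above the separated molecules at ωB97M-V/def2-TZVP//B3LYP-D3(BJ)/def2-SVP in the gas phase. The treatment of low modes after Grimme places each vibration's entropy between that of a harmonic oscillator and that of a free rotor, closer to the rotor the softer the vibration, while zero-point energy and enthalpy stay harmonic. This treatment yields a barrier of 22.2 kcal/mol in free energy (low modes after Grimme, 1 atm) above the separated molecules at ωB97M-V/def2-TZVP//B3LYP-D3(BJ)/def2-SVP in the gas phase. A change of standard state leads to a barrier of 19.3 kcal/mol in free energy (harmonic, 1 M) above the separated molecules at ωB97M-V/def2-TZVP//B3LYP-D3(BJ)/def2-SVP in the gas phase and, with the low modes so treated, to a barrier of 20.3 kcal/mol in free energy (low modes after Grimme, 1 M) above the separated molecules at ωB97M-V/def2-TZVP//B3LYP-D3(BJ)/def2-SVP in the gas phase.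

The starting point of the count is a separate matter, and the two partners also form a complex. Counted from the complex of the two partners the barrier in electronic energy at B3LYP-D3(BJ)/def2-SVP in the gas phase is 8.6 kcal/mol higher than counted from the separated molecules. Keep basis-set superposition in mind: with a double-zeta basis, partners that sit close use each other's basis functions, so the complex and the saddle point both come out a few kcal/mol too low relative to the separated molecules. The complex itself now serves as the zero. Counted from it, the calculation has a barrier of 14.4 kcal/mol in electronic energy above the complex of the two partners at ωB97M-V/def2-TZVP//B3LYP-D3(BJ)/def2-SVP in the gas phase. The low-mode treatment there gives a barrier of 15.9 kcal/mol in free energy (low modes after Grimme, 1 atm) above the complex of the two partners at ωB97M-V/def2-TZVP//B3LYP-D3(BJ)/def2-SVP in the gas phase.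

What remains is where the step leads. The path ends with a reaction energy that comes to -57.2 kcal/mol in electronic energy between the minima at the two ends of the path at ωB97M-V/def2-TZVP//B3LYP-D3(BJ)/def2-SVP in the gas phase. The same two ends show a reaction energy that comes to -54.7 kcal/mol in electronic energy between the minima at the two ends of the path at B3LYP-D3(BJ)/def2-SVP in the gas phase. The separate molecules show a reaction energy that comes to -64.3 kcal/mol in electronic energy between the separate, relaxed molecules of the two sides at ωB97M-V/def2-TZVP//B3LYP-D3(BJ)/def2-SVP in the gas phase. The blind forecast of -38.0 kcal/mol for the reaction energy in electronic energy between the separate, relaxed molecules of the two sides at ωB97M-V/def2-TZVP//B3LYP-D3(BJ)/def2-SVP in the gas phase lies 26.3 kcal/mol over the calculated value.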